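`[H]/N=[C:8](N)\[C:5](N)=[CH:6]/[C:7](C)=O`

In the ring of four reacting atoms at the saddle point, C8, C5, C6 and C7, which bonds change in `[H]/N=[C:8](N)\[C:5](N)=[CH:6]/[C:7](C)=O>>[H]/N=[C:8](/N)[C:7](C)=O.N[C:5]#[CH:6]`, how far is the barrier of this step corrected, and what margin does a further step need?

The steps of one class all share one pattern of changing bonds between the same elements; in this step a carbon-carbon bond forms, two carbon-carbon bonds break and a carbon-carbon double bond becomes a triple bond; the members are steps that start from one molecule, taken from a public data set and computed anew. Membership goes by the changing bonds and by which of them share an atom, not by what else the molecule bears; the largest member has 10 non-hydrogen atoms.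

The reactant is one open-chain, neutral molecule whose backbone runs from C8 through C5 and C6 to C7. C8 bears an amino group and a doubly bonded imine nitrogen, which carries one hydrogen. C5 bears a second amino group and is double-bonded to C6. C6 carries one hydrogen and is single-bonded to C7. C7 is a ketone carbon, with a doubly bonded oxygen and a methyl group. C8 and C7 stand at the two ends of this four-carbon stretch, and the reactant has no bond between them.

C8-C7 forms and joins those two ends. C8-C5 breaks and C7-C6 breaks, which releases the middle pair, C5 and C6, as a molecule of its own. C5-C6 rises to a triple bond. One product now has the ketone carbon C7 bonded directly to C8, the carbon with the imine and amino groups. The other is a two-carbon alkyne, with the amino group on C5 and the hydrogen on C6.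

In this class one molecule passes through the saddle point; level, geometries and harmonic frequencies: B3LYP-D3(BJ)/def2-SVP, gas phase; both barriers count from the minimum at the reactant end of the path. The zero-point energy is the vibrational energy left at absolute zero; the saddle point's share less the starting point's is added to the electronic barrier. -3.4 kcal/mol: that is the correction of this step, whose barrier is 97.0 kcal/mol in electronic energy and 93.6 kcal/mol with zero-point energy. The class is counted over 52 steps: their median correction is -3.4 kcal/mol, and four in five of them fall between -3.9 kcal/mol and -2.8 kcal/mol; the step told here lies inside that range. A margin of 0.6 kcal/mol around the electronic barrier less 3.4 kcal/mol took in at least four in five of these steps: keep it for a further step. Here: 93.6 kcal/mol with the median correction, 93.6 kcal/mol by the calculation: 0.0 kcal/mol apart, inside the margin.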